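Start from the drawn step, `CC(C)C[C:4]1=[CH:6][C@H:1](C)[N:9]=[N:3][CH2:5]1>>CC(C)C[C:4](/[CH:6]=[CH:1]/C)=[CH2:5].[N:9]#[N:3]`: C1-N9 and C5-N3 have to break. Nothing new joins two separate atoms here, and the remaining changes are changes of bond order. C1-C6 rises to a double bond, C4-C5 rises to a double bond, C6-C4 drops to a single bond, and N3-N9 rises to a triple bond. The reactant is a six-membered ring. C1 carries a methyl group and C4 carries an isobutyl group. As drawn, from left to right, this step is a retro-Diels-Alder loss of dinitrogen from a 3,6-dihydropyridazine to a diene.

How high is the barrier of this step? And if one saddle point can be quoted in several kinds of energy, what does each of those numbers say, and how far apart do they lie? Note to self: a barrier is worth nothing without its conditions attached. What follows is electronic energy at ωB97M-V/def2-TZVP on geometries from B3LYP-D3(BJ)/def2-SVP in the gas phase wherever nothing else is named, with each barrier counted from the reactant at its lowest located minimum.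

Bare electronic energy is the bottom rung of the ladder, and this saddle point has a barrier in electronic energy above the reactant at its lowest located minimum at ωB97M-V/def2-TZVP//B3LYP-D3(BJ)/def2-SVP in the gas phase that comes to 13.4 kcal/mol. Zero-point energy is the next rung. Going from electronic energy to electronic energy with zero-point energy at B3LYP-D3(BJ)/def2-SVP in the gas phase lowers the barrier, counted from the reactant at its lowest located minimum, by 1.6 kcal/mol. Written out as its own number, this kind of energy gives a barrier in electronic energy with zero-point energy above the reactant at its lowest located minimum at ωB97M-V/def2-TZVP//B3LYP-D3(BJ)/def2-SVP in the gas phase that comes to 11.9 kcal/mol. Enthalpy is the rung above that. Going from electronic energy to enthalpy at B3LYP-D3(BJ)/def2-SVP in the gas phase lowers the barrier, counted from the reactant at its lowest located minimum, by 1.4 kcal/mol. The matching number is a barrier in enthalpy above the reactant at its lowest located minimum at ωB97M-V/def2-TZVP//B3LYP-D3(BJ)/def2-SVP in the gas phase that comes to 12.0 kcal/mol.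

The free energy of activation is the gap in Gibbs energy between the transition state and the reactant, the quantity that enters a rate through transition-state theory. With every mode treated as harmonic, the calculation arrives at a barrier in free energy (harmonic, 1 atm) above the reactant at its lowest located minimum at ωB97M-V/def2-TZVP//B3LYP-D3(BJ)/def2-SVP in the gas phase that comes to 11.9 kcal/mol. Handling the low modes after Grimme gives a barrier in free energy (low modes after Grimme, 1 atm) above the reactant at its lowest located minimum at ωB97M-V/def2-TZVP//B3LYP-D3(BJ)/def2-SVP in the gas phase that comes to 11.8 kcal/mol. The standard state is the final rung. For the harmonic treatment, the new reference state gives a barrier in free energy (harmonic, 1 M) above the reactant at its lowest located minimum at ωB97M-V/def2-TZVP//B3LYP-D3(BJ)/def2-SVP in the gas phase that comes to 11.9 kcal/mol. For the Grimme treatment, it gives a barrier in free energy (low modes after Grimme, 1 M) above the reactant at its lowest located minimum at ωB97M-V/def2-TZVP//B3LYP-D3(BJ)/def2-SVP in the gas phase that comes to 11.8 kcal/mol.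

Where does the step lead? The step shows a reaction energy in electronic energy between the minima at the two ends of the path at ωB97M-V/def2-TZVP//B3LYP-D3(BJ)/def2-SVP in the gas phase that comes to -35.0 kcal/mol. It also shows a reaction energy in electronic energy between the minima at the two ends of the path at B3LYP-D3(BJ)/def2-SVP in the gas phase that comes to -31.4 kcal/mol.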